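On the alcohol `C[CH2:7][OH:9]`, C7 carries a methyl group, O9 and two hydrogens, one of them H7, and O9 carries H9. On the imine `C[C:6](C)=[N:4]c1ccc(Cl)cc1`, C6 carries two methyl groups and a double bond to N4, and N4 carries the chlorophenyl ring. As drawn, the step runs `C[CH2:7][OH:9].C[C:6](C)=[N:4]c1ccc(Cl)cc1>>C[CH:7]=[O:9].C[CH:6](C)[NH:4]c1ccc(Cl)cc1`. As drawn, from left to right, this step is an uncatalysed transfer of two hydrogens from an alcohol to an imine. Reading the drawing, H7 leaves C7 for C6 and H9 leaves O9 for N4: H7-C6 and H9-N4 form, H7-C7 and O9-H9 break. C7-O9 rises to a double bond and C6-N4 drops to a single bond.

The forecaster reasoned that no metal was there to polarise the partners, so the barrier should be high. It thought C6 would be a poor acceptor, flanked by two methyl groups and conjugated through N4 to the ring. The forecaster expected proton motion from O9 to N4 to be cheap, so O9-H9 should stretch first and drive H7 from C7 to C6. The forecaster judged the move of H7 to be the expensive part, which should place the saddle point near the middle of the path. The forecaster concluded that both hydrogens would be in motion at the saddle with no intermediate, so the path should run as one continuous stage.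

Now to the calculation. The level is B3LYP-D3(BJ)/def2-SVP in the gas phase, the energies are given in electronic energy and a barrier is counted from the complex of the two partners, unless something else is named. Bond orders are Wiberg bond orders in the IAO basis and charges are IAO charges.

For the bonds to H9 and H7, the point at 25% of the stretch of the path in which the bonds change has an electronic energy at B3LYP-D3(BJ)/def2-SVP in the gas phase of 22.7 kcal/mol above the complex of the two partners, with 1.69 Å for H7-C6 (bond order 0.13), 1.38 Å for H9-N4 (0.31), 1.14 Å for H7-C7 (0.81), 1.10 Å for O9-H9 (0.58).

Where does the transition state lie? The transition state is reached at 38% of the stretch of the path in which the bonds change. How far have the bonds come there? The blind forecast that the transition state would be central holds: judged by how far the bond changes have come at the transition state, 51% on average (under 40% early, over 60% late), the transition state is central; the per cent of the stretch says where it lies on the way, which is another measure.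

For the height of that saddle point, the calculation offers a barrier of 36.7 kcal/mol above the complex of the two partners, in electronic energy at ωB97M-V/def2-TZVP//B3LYP-D3(BJ)/def2-SVP in the gas phase. Beside it stands a barrier of 30.2 kcal/mol above the complex of the two partners, in electronic energy at B3LYP-D3(BJ)/def2-SVP in the gas phase. The blind forecast of 38.0 kcal/mol for the barrier in electronic energy above the complex of the two partners at B3LYP-D3(BJ)/def2-SVP in the gas phase proved 7.8 kcal/mol too high.

What of the sequence of O9-H9 and H7-C7? The blind forecast that O9-H9 would change before H7-C7 along the path has the numbers leaning in its favour: they put O9-H9 ahead, though not by enough on every measure for a firm call.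

And the shape of the whole path? The forecast that the path would run in one stage holds: the path runs in one stage.

On the other side of the saddle point, with H7-C6 and H9-N4 in view, the point at 75% of the stretch of the path in which the bonds change has an electronic energy at B3LYP-D3(BJ)/def2-SVP in the gas phase of 12.6 kcal/mol above the complex of the two partners, with 1.12 Å for H7-C6 (bond order 0.83), 1.02 Å for H9-N4 (0.84), 1.78 Å for H7-C7 (0.09), 1.81 Å for O9-H9 (0.06). From the point at 75% of that stretch the energy has 16.8 kcal/mol yet to fall to the minimum at the product end of the path. The whole step comes with a reaction energy that comes to -4.2 kcal/mol between the minima at the two ends of the path, in electronic energy at B3LYP-D3(BJ)/def2-SVP in the gas phase.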